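`COC(=O)C[N+:2](=[CH2:5])[O-:7].c1cc([C:3]#[CH:6])ccn1`

Student: How high is the barrier of this step, and how much does that number differ from one level of theory to another?

Tutor: Let us begin with the structures and take the atoms one at a time. In the first molecule the nitrogen N2 carries three groups: the oxygen O7, which bears the negative charge while N2 bears the positive one; the methylene end C5, joined to N2 by a double bond; and a methylene that leads on to the methyl ester group. In the second molecule the carbon C3 sits directly on a pyridine ring, and its triple-bond partner C6 is the terminal carbon, with one hydrogen. Written out, the step is `COC(=O)C[N+:2](=[CH2:5])[O-:7].c1cc([C:3]#[CH:6])ccn1>>COC(=O)C[N:2]1[CH2:5][CH:6]=[C:3](c2ccncc2)[O:7]1`.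

The step drawn here, read from left to right, is a 1,3-dipolar cycloaddition of a nitrone to an alkyne.

Now read the product side. C5 is bonded to C6 and O7 to C3, so two new bonds form, C5-C6 and O7-C3, and N2, C5, C6, C3 and O7 make up a ring of five atoms. C5-N2 drops to a single bond, and C6 and C3 are joined by a double bond in the product. The pyridine ring stays on C3 and the chain with the ester group stays on N2.

The saddle point and the minima on both sides were optimised at B3LYP-D3(BJ)/def2-SVP. Every other level in this answer is a single point on those geometries. Two questions are open. How high is the saddle point at the level of its own geometry? And what do the other levels give for the same saddle point?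

Start with the geometry's own level. Unless something else is named, barriers are counted from the separated molecules and given in electronic energy, in the gas phase, at B3LYP-D3(BJ)/def2-SVP. The saddle point carries a barrier that comes to 2.7 kcal/mol in electronic energy above the separated molecules at B3LYP-D3(BJ)/def2-SVP in the gas phase.

Now change the basis set alone. The saddle point then has a barrier that comes to 1.5 kcal/mol in electronic energy above the separated molecules at B3LYP-D3(BJ)/6-31G(d)//B3LYP-D3(BJ)/def2-SVP in the gas phase, and it also has a barrier that comes to 11.4 kcal/mol in electronic energy above the complex of the two partners at B3LYP-D3(BJ)/6-31G(d)//B3LYP-D3(BJ)/def2-SVP in the gas phase. The depth of the complex is no sharp number here: in a double-zeta basis close partners borrow each other's basis functions, and that lowers both the complex and the transition state by a few kcal/mol against the separated molecules.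

Change the basis set once more, to the third of the set. The saddle point carries a barrier that comes to 8.3 kcal/mol in electronic energy above the separated molecules at B3LYP-D3(BJ)/def2-TZVP//B3LYP-D3(BJ)/def2-SVP in the gas phase. The fourth level keeps that basis set and changes the functional. There the step has a barrier that comes to 9.1 kcal/mol in electronic energy above the separated molecules at ωB97M-V/def2-TZVP//B3LYP-D3(BJ)/def2-SVP in the gas phase.

What about the two ends of the step, each taken as separate molecules? The step as a whole carries a reaction energy that comes to -56.4 kcal/mol in electronic energy between the separate, relaxed molecules of the two sides at B3LYP-D3(BJ)/def2-SVP in the gas phase. With the basis set changed alone, it has a reaction energy that comes to -59.0 kcal/mol in electronic energy between the separate, relaxed molecules of the two sides at B3LYP-D3(BJ)/6-31G(d)//B3LYP-D3(BJ)/def2-SVP in the gas phase. The third level gives a reaction energy that comes to -47.7 kcal/mol in electronic energy between the separate, relaxed molecules of the two sides at B3LYP-D3(BJ)/def2-TZVP//B3LYP-D3(BJ)/def2-SVP in the gas phase. The fourth gives a reaction energy that comes to -56.0 kcal/mol in electronic energy between the separate, relaxed molecules of the two sides at ωB97M-V/def2-TZVP//B3LYP-D3(BJ)/def2-SVP in the gas phase.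

That leaves the size of each shift in the barrier, and we take the levels in the same order, each set beside the geometry's own level. From B3LYP-D3(BJ)/def2-SVP to B3LYP-D3(BJ)/6-31G(d)//B3LYP-D3(BJ)/def2-SVP the barrier, counted from the separated molecules, falls by 1.2 kcal/mol; both barriers are in electronic energy in the gas phase. For the third level, from B3LYP-D3(BJ)/def2-SVP to B3LYP-D3(BJ)/def2-TZVP//B3LYP-D3(BJ)/def2-SVP the barrier, counted from the separated molecules, rises by 5.6 kcal/mol; both barriers are in electronic energy in the gas phase. For the fourth level, from B3LYP-D3(BJ)/def2-SVP to ωB97M-V/def2-TZVP//B3LYP-D3(BJ)/def2-SVP the barrier, counted from the separated molecules, rises by 6.4 kcal/mol; both barriers are in electronic energy in the gas phase.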